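Start with the drawing: `C[Si](C)(C)CC[C:5]#[CH:7].Cl[B:6](Cl)[Cl:1]>>C[Si](C)(C)CC/[C:5](=[CH:7]/[Cl:1])[B:6](Cl)Cl`. The alkyne end C7 carries a single hydrogen. Its neighbour C5 carries a chain of two methylene carbons that ends in a trimethylsilyl group. Boron B6 carries three chlorines and nothing else, and one of them, Cl1, is the atom that moves. In the product, C5 holds the boron with its two remaining chlorines, and C7 holds Cl1 and its hydrogen. Reading the labels, C5-B6 forms, C7-Cl1 forms, and B6-Cl1 breaks.

As drawn, from left to right, this step is a haloboration of an alkyne, boron and the halogen adding to one side over four centres.

The drawing gives no height for this step. How high is the saddle point above the two starting molecules? And when someone quotes "the barrier", which number is meant, given that one saddle point can carry several correct values?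

To fix the ground, what follows is electronic energy at ωB97M-V/def2-TZVP on geometries from B3LYP-D3(BJ)/def2-SVP in the gas phase, with each barrier counted from the separated molecules, wherever nothing else is named. On that footing the step has a 16.5 kcal/mol barrier in electronic energy above the separated molecules at ωB97M-V/def2-TZVP//B3LYP-D3(BJ)/def2-SVP in the gas phase. I plan reactions with other kinds of energy, and each one has to be placed in turn. Zero-point energy comes first, and the saddle point then stands at a 17.2 kcal/mol barrier in electronic energy with zero-point energy above the separated molecules at ωB97M-V/def2-TZVP//B3LYP-D3(BJ)/def2-SVP in the gas phase.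

The enthalpy of activation is the difference in heat content between the saddle point and the separated starting molecules. For this step the calculation has a 16.7 kcal/mol barrier in enthalpy above the separated molecules at ωB97M-V/def2-TZVP//B3LYP-D3(BJ)/def2-SVP in the gas phase.

In the plain harmonic treatment the step shows a 29.9 kcal/mol barrier in free energy (harmonic, 1 atm) above the separated molecules at ωB97M-V/def2-TZVP//B3LYP-D3(BJ)/def2-SVP in the gas phase. The treatment of the low modes is the next thing to vary, and it gives a 30.5 kcal/mol barrier in free energy (low modes after Grimme, 1 atm) above the separated molecules at ωB97M-V/def2-TZVP//B3LYP-D3(BJ)/def2-SVP in the gas phase.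

Which standard state do I want, when my reagents sit at a set concentration? The harmonic treatment at that standard state comes out as a 28.0 kcal/mol barrier in free energy (harmonic, 1 M) above the separated molecules at ωB97M-V/def2-TZVP//B3LYP-D3(BJ)/def2-SVP in the gas phase. The low-mode treatment at the same standard state comes out as a 28.6 kcal/mol barrier in free energy (low modes after Grimme, 1 M) above the separated molecules at ωB97M-V/def2-TZVP//B3LYP-D3(BJ)/def2-SVP in the gas phase.

Where does the step lead? At the far end of the path, C5 carries the boron and C7 carries Cl1.

The step has a reaction energy that comes to -11.6 kcal/mol in electronic energy between the minima at the two ends of the path at B3LYP-D3(BJ)/def2-SVP in the gas phase.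

The same step has a reaction energy that comes to -9.8 kcal/mol in electronic energy between the minima at the two ends of the path at ωB97M-V/def2-TZVP//B3LYP-D3(BJ)/def2-SVP in the gas phase.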